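Bonds to make and break in this step, read off `[H]/[N:3]=[C:7](\C)C(C)(C)[C:9](O)([OH:4])[CH3:6]>>CC(C)([C:7](C)([NH2:3])[CH3:6])[C:9](O)=[O:4]`: C6-C7 and N3-H4 form, C9-C6 and O4-H4 break. Its class: steps of two public data sets, computed anew, in which bonds between the same elements form, break and change their order in the same pattern.

Reactant first. It is one open chain with no ring and no formal charge anywhere. In the middle sits an unlabelled quaternary carbon, carrying two methyl groups and joined to C7 on one side and C9 on the other. C7 is the carbon of an imine: it has a double bond to N3, and it bears one methyl group. N3 bears one hydrogen. C9 is the carbon of a geminal diol: it carries two hydroxyl groups, the one made of O4 and H4 and a second one with no label, and it also bears the methyl group whose carbon is C6.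

So two things change places in this one step, each from the C9 end of the chain to the C7 end: the methyl group of C6 leaves C9 for C7, and H4 leaves O4 for N3. Alongside those four bonds, C9-O4 rises to a double bond and C7-N3 drops to a single bond. At the saddle point the reacting atoms C6, C7, N3, H4, O4 and C9 form a ring of six atoms. The quaternary carbon keeps its two methyl groups and its bonds to C7 and C9, and the unlabelled hydroxyl group stays on C9.

New in the product: C7 now bears an amino group and two methyl groups, one of them C6; N3 bears the former H4 beside its original hydrogen; C9 is the carbon of a carboxylic acid, with O4 as its carbonyl oxygen. The chain is still open.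

Both barriers are electronic energies in the gas phase, counted from the minimum at the reactant end of the path, on geometries from B3LYP-D3(BJ)/def2-SVP. This step's barrier reads 54.1 kcal/mol at B3LYP/def2-SVP and 53.1 kcal/mol at B3LYP-D3(BJ)/def2-SVP, a move by -1.0 kcal/mol. That move has a median of -0.7 kcal/mol in its class (31 steps computed alike) and runs from -1.4 kcal/mol to +0.1 kcal/mol in eight of ten: this step lies inside that span. Add the class's median to a barrier at B3LYP/def2-SVP: in eight of ten or more of these steps the sum lay within 0.8 kcal/mol of the barrier at B3LYP-D3(BJ)/def2-SVP; on a next step of the class allow for as much. This step's own sum, 53.4 kcal/mol, misses its barrier at B3LYP-D3(BJ)/def2-SVP by 0.3 kcal/mol: within the allowance; without the median added the miss is 1.0 kcal/mol; this step is itself among the 31 steps counted.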